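`C[Si:3](C)(C)[C:7](c1ccc(F)cc1)=[O:9]`

Si3 carries three methyl groups and is bonded to the carbonyl carbon C7. C7 also bears a phenyl ring with a fluorine in the para position, and O9 is the carbonyl oxygen. The reaction as drawn is `C[Si:3](C)(C)[C:7](c1ccc(F)cc1)=[O:9]>>C[Si:3](C)(C)[O:9][C:7]c1ccc(F)cc1`.

The step drawn here, read from left to right, is a 1,2-shift of silicon from carbon to oxygen in an acylsilane.

Which bonds change? Si3-O9 forms and Si3-C7 breaks, while C7-O9 drops to a single bond. On the right, C7 has only two neighbours, O9 and the ring.

What should such a step cost? The forecaster reasoned that trading a weak silicon-carbon bond for a strong silicon-oxygen bond would pay. The forecaster judged that losing the carbonyl pi bond and creating a carbene centre would cost more. It expected the product to lie above the reactant. Silicon should bridge C7 and O9 at the saddle point and should migrate readily toward oxygen. The forecaster concluded that the saddle point would lie close to the product in energy. The barrier should stand somewhat above the reaction energy.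

How high is the saddle point? The level is ωB97M-V/def2-TZVP//B3LYP-D3(BJ)/def2-SVP in the gas phase and the energies are given in electronic energy, unless something else is named; a barrier is counted from the reactant at its lowest located minimum. For this step the calculation gives a 28.1 kcal/mol barrier in electronic energy above the reactant at its lowest located minimum at ωB97M-V/def2-TZVP//B3LYP-D3(BJ)/def2-SVP in the gas phase. The blind forecast of 32.0 kcal/mol for the barrier in electronic energy above the reactant at its lowest located minimum at ωB97M-V/def2-TZVP//B3LYP-D3(BJ)/def2-SVP in the gas phase lies 3.9 kcal/mol over the calculated value.

From which point is that climb counted? A single molecule reacts here, and the path ends in a minimum on the reactant side. That starting point carries a 28.1 kcal/mol barrier in electronic energy above the minimum at the reactant end of the path at ωB97M-V/def2-TZVP//B3LYP-D3(BJ)/def2-SVP in the gas phase.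

What does the level of theory do to the number? Keeping the structures of the saddle point and of the minima on both sides as B3LYP-D3(BJ)/def2-SVP gave them, the barrier in electronic energy above the reactant at its lowest located minimum in the gas phase is 34.9 kcal/mol at B3LYP-D3(BJ)/def2-SVP, 33.0 kcal/mol at B3LYP-D3(BJ)/6-31G(d), 28.5 kcal/mol at M06-2X/def2-TZVP, 31.2 kcal/mol at ωB97X-D/def2-TZVP and 28.1 kcal/mol at ωB97M-V/def2-TZVP. Taking the level of the geometry as reference, in electronic energy in the gas phase, the change from B3LYP-D3(BJ)/def2-SVP to B3LYP-D3(BJ)/6-31G(d)//B3LYP-D3(BJ)/def2-SVP lowers the barrier, counted from the reactant at its lowest located minimum, by 1.9 kcal/mol. Next, in electronic energy in the gas phase, the change from B3LYP-D3(BJ)/def2-SVP to M06-2X/def2-TZVP//B3LYP-D3(BJ)/def2-SVP lowers the barrier, counted from the reactant at its lowest located minimum, by 6.4 kcal/mol. Then in electronic energy in the gas phase, the change from B3LYP-D3(BJ)/def2-SVP to ωB97X-D/def2-TZVP//B3LYP-D3(BJ)/def2-SVP lowers the barrier, counted from the reactant at its lowest located minimum, by 3.7 kcal/mol.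

What does a continuum around the molecule change? Two models of one solvent come first. Going from the gas phase to a conductor-like polarizable continuum model of acetonitrile at B3LYP-D3(BJ)/def2-SVP, in electronic energy, raises the barrier, counted from the reactant at its lowest located minimum, by 1.8 kcal/mol. Going from the gas phase to the SMD (solvation model based on density) continuum model of acetonitrile at B3LYP-D3(BJ)/def2-SVP, in electronic energy, raises the barrier, counted from the reactant at its lowest located minimum, by 1.3 kcal/mol. A second solvent comes next, under the same two models. Going from the gas phase to a conductor-like polarizable continuum model of toluene at B3LYP-D3(BJ)/def2-SVP, in electronic energy, moves the barrier, counted from the reactant at its lowest located minimum, by 1.0 kcal/mol, which counts as about the same. Going from the gas phase to the SMD (solvation model based on density) continuum model of toluene at B3LYP-D3(BJ)/def2-SVP, in electronic energy, moves the barrier, counted from the reactant at its lowest located minimum, by 0.5 kcal/mol, which counts as about the same.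

Where does the step lead? The path has a reaction energy of 21.3 kcal/mol in electronic energy between the minima at the two ends of the path at ωB97M-V/def2-TZVP//B3LYP-D3(BJ)/def2-SVP in the gas phase. The two sides have a reaction energy of 21.3 kcal/mol in electronic energy between the separate, relaxed molecules of the two sides at ωB97M-V/def2-TZVP//B3LYP-D3(BJ)/def2-SVP in the gas phase. The geometry's level has a reaction energy of 27.7 kcal/mol in electronic energy between the minima at the two ends of the path at B3LYP-D3(BJ)/def2-SVP in the gas phase. The blind forecast of 23.0 kcal/mol for the reaction energy in electronic energy between the separate, relaxed molecules of the two sides at ωB97M-V/def2-TZVP//B3LYP-D3(BJ)/def2-SVP in the gas phase lies 1.7 kcal/mol over the calculated value and counts as a hit.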